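On seeing `Fc1c(F)c(F)c(/[C:3]([CH3:4])=[N:7]\[OH2+:6])c(F)c1F`, the forecaster thought of a migration to nitrogen with water as the leaving group. The drawn structures show what has to happen. The methyl carbon C4 is bonded to C3, and C3 is doubly bonded to N7, which carries the protonated oxygen O6. In the products `[CH3:4][N+:7]#[C:3]c1c(F)c(F)c(F)c(F)c1F` and `[OH2:6]`, the methyl group stands on nitrogen and the water is free. The C4-N7 bond forms, the C4-C3 bond breaks, and the N7-O6 bond breaks.

How high should the barrier be? The forecaster reasoned that a methyl group is a mediocre migrator. It reasoned that the pentafluorophenyl ring on C3 would give the transition state little stabilisation. The forecaster judged neutral water to be a very good leaving group from a cationic nitrogen, so that its loss would not be strongly opposed. The barrier was guessed by weighing the first two points against the third.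

What should the transition state look like? The forecaster pictured the methyl group roughly midway between C3 and N7, with the bond from C4 to C3 expected to be stretched. It reasoned that water departs readily, so that the nitrogen-oxygen bond should be the longer of the two breaking bonds. The forecaster assumed that the bond changes are synchronous and that the step is roughly thermoneutral, so the saddle point was expected near the middle of the path.

The geometry comes before the energy. The carbon-carbon bond that must break starts from a C4-C3 distance of 1.51 Å at the reactant end of the path. The optimised saddle point has a C4-C3 distance of 1.76 Å at the transition state. For this bond, the forecast of 1.95 Å for C4-C3 is 0.19 Å longer than the calculated value.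

The next question is the bond to the leaving group. The calculation finds an N7-O6 distance of 1.57 Å at the reactant end of the path. At the saddle point the water stands off from nitrogen, with an N7-O6 distance of 2.46 Å at the transition state. The forecast of 2.15 Å for N7-O6 is 0.31 Å shorter than the calculated value.

The new bond is the third to ask about. The migrating carbon shows a C4-N7 distance of 1.89 Å, and the path ends with a C4-N7 distance of 1.42 Å at the product end of the path. The saddle point is marked by a single imaginary frequency of 406i cm-1. In that motion, N7-O6 makes up 42% of the stretching of the three forming and breaking bonds in the imaginary mode, while C4-C3 makes up 33% of the stretching of the three forming and breaking bonds in the imaginary mode.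

Now the height of the climb. A word on conventions: the level is B3LYP-D3(BJ)/def2-TZVP//B3LYP-D3(BJ)/def2-SVP in the gas phase and the energies are given in electronic energy, unless something else is named; a barrier is counted from the minimum at the reactant end of the path. The rearrangement passes over a barrier in electronic energy above the minimum at the reactant end of the path at B3LYP-D3(BJ)/def2-TZVP//B3LYP-D3(BJ)/def2-SVP in the gas phase that comes to 10.0 kcal/mol. On the height, the blind forecast of 28.0 kcal/mol for the barrier in electronic energy above the minimum at the reactant end of the path at B3LYP-D3(BJ)/def2-TZVP//B3LYP-D3(BJ)/def2-SVP in the gas phase lies 18.0 kcal/mol over the calculated value. From one end of the path to the other the computed change is a reaction energy of -45.4 kcal/mol in electronic energy between the minima at the two ends of the path at B3LYP-D3(BJ)/def2-TZVP//B3LYP-D3(BJ)/def2-SVP in the gas phase. At this level and between these minima, the step is more exothermic than the roughly thermoneutral one that the forecaster assumed.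

How far has each bond come at the saddle point? Here the bond orders are of Wiberg's kind, in the IAO basis and the charges are IAO charges, at B3LYP-D3(BJ)/def2-SVP. By that count, N7-O6 has made 92% of its change in bond order at the transition state. For the migrating group, C4-C3 has made 49% of its change in bond order and C4-N7 has made 40% of its change in bond order. On this measure the guess of synchronous bond changes does not hold: N7-O6 runs ahead of the other two bonds. Over the set, the three forming and breaking bonds have made 60% of their change in bond order on average. The oxygen atom carries a charge of -0.30 e on O6 at the reactant end of the path and a charge of -0.66 e on O6 at the transition state. As to where the saddle point lies on the path, the blind forecast that the transition state would be central does not hold: the saddle point is late.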